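`O=C1CC[N+:4](=[CH2:2])[N-:7]1.CC[C:9](C)=[CH2:6]>>CC[C@:9]1(C)[CH2:2][N:4]2CCC(=O)[N:7]2[CH2:6]1`

`O=C1CC[N+:4](=[CH2:2])[N-:7]1.CCO[C:9](C)=[CH2:6]>>CCO[C@@:9]1(C)[CH2:2][N:4]2CCC(=O)[N:7]2[CH2:6]1`

As drawn, from left to right, either reaction is a 1,3-dipolar cycloaddition of an azomethine imine to an alkene.

The single change between the two structures is the group on C9: an ethyl group in the ethyl member, an ethoxy group, bonded through its oxygen, in the ethoxy member. Everything else in the two drawings is identical. The azomethine imine is a five-membered ring of three carbons and two nitrogens, with a carbonyl group in it. N7 stands next to the carbonyl carbon and carries the formal negative charge; N4 carries the formal positive charge and a double bond out of the ring to the methylene carbon C2. The alkene has a methylene end, C6, double-bonded to C9, which also bears a methyl group. In both members the new bonds are C2-C9 and N7-C6, while C2-N4 drops to a single bond and C9-C6 drops to a single bond. The varied group sits directly on C9, an atom that gains a bond. Each product is a neutral bicycle, two five-membered rings sharing a nitrogen-nitrogen bond, with the carbonyl group in the old ring. In the new ring, C9 carries the methyl group and the varied group.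

One set of geometries, from B3LYP-D3(BJ)/def2-SVP, serves both kinds of energy, and the harmonic frequencies come from there too; both members' barriers are counted from the separated molecules; two barriers that lie 1.0 kcal/mol or less apart count as too close to call; every barrier below is computed at B3LYP-D3(BJ)/def2-SVP in the gas phase; for the free energies every molecule counts as an ideal gas at 1 atm and 298.15 K; two freely moving molecules have become one body at the saddle point, which trades translation and rotation for vibration, and the free energy counts this trade where the electronic energy does not.

In electronic energy one finds a barrier of 9.7 kcal/mol for the ethyl member and of 14.7 kcal/mol for the ethoxy member; the ethyl member's is the lower by 5.0 kcal/mol.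

For the ethyl member the barrier in free energy is 25.0 kcal/mol, for the ethoxy member it is 30.7 kcal/mol; the gap is 5.7 kcal/mol, and the lower barrier is the ethyl member's.

The barriers move by +15.3 kcal/mol for the ethyl member and by +16.0 kcal/mol for the ethoxy member between electronic energy and free energy; the ethoxy member's barrier less the ethyl member's makes a gap of +5.0 kcal/mol before the change and of +5.7 kcal/mol after, a move of 0.7 kcal/mol.

Taking the counted pairs of the class together, 105 pairs of 134 reactions, a single barrier moves by a median of 15.2 kcal/mol, the gap of a pair by a median of 0.5 kcal/mol, signs left aside; eight of ten gaps stay within 1.0 kcal/mol; 79 of the pairs have a gap that is called in electronic energy: in free energy the order is kept in 72 of these, turned round in none and too close to call in 7; this pair is among those counted.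

When a further pair of the class is taken up, the gap in electronic energy stands for the gap in free energy, give or take 1.0 kcal/mol in eight cases of ten; against a gap's 0.5 kcal/mol, a barrier's own median move is 15.2 kcal/mol: twice as much or more; these numbers leave aside how near the harmonic treatment comes to the truth.

With 0.7 kcal/mol, the move of this pair's gap lies within the allowance of 1.0 kcal/mol; and the order stands: the lower barrier is the ethyl member's in electronic energy and in free energy.

How often such an estimate holds was counted on some computed cases of the class; for further cases it may hold less often.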